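What sits on the reacting atoms? The drawing has to answer that: `FC(F)(F)/[CH:8]=[CH:7]/[CH:2]=[CH2:3].CO/[CH:6]=[CH:1]/C=O>>CO[C@@H:6]1[CH2:3][CH:2]=[CH:7][C@H:8](C(F)(F)F)[C@H:1]1C=O`. In the chain C8, C7, C2, C3, the atom C8 bears the trifluoromethyl group and C3 is a bare methylene end. In the partner, C6 bears the methoxy group and C1 bears the formyl group. The step drawn here, read from left to right, is a Diels-Alder reaction. Which bonds have to change? C3-C6 and C8-C1 are new bonds, and they close a ring of six carbons. C6-C1, C2-C3 and C7-C8 drop to single bonds, and C2-C7 rises to a double bond. The transition state in question is exo, with the formyl group s-cis to the reacting C6-C1 double bond.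

What could be foreseen from this? The forecaster reasoned that the trifluoromethyl group would make the diene electron-poor. It reasoned that the methoxy and formyl groups would leave the dienophile only moderately activated. It expected a poor frontier orbital match, and it expected the barrier to sit above that of an unsubstituted parent. On the energy of the whole step, the forecaster reasoned that two pi bonds would be traded for two single bonds. It thought lost conjugation and three adjacent ring substituents would take some of that gain back.

How high is the barrier, and on what scale? Energies are given in electronic energy at ωB97M-V/def2-TZVP//B3LYP-D3(BJ)/def2-SVP in the gas phase and a barrier is counted from the separated molecules, unless something else is named. The calculation arrives at a barrier of 24.8 kcal/mol at ωB97M-V/def2-TZVP//B3LYP-D3(BJ)/def2-SVP in the gas phase, in electronic energy, above the separated molecules. The blind forecast of 22.0 kcal/mol for the barrier in electronic energy above the separated molecules at ωB97M-V/def2-TZVP//B3LYP-D3(BJ)/def2-SVP in the gas phase proved 2.8 kcal/mol too low.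

Does zero-point motion change the answer? Here the barrier, counted from the separated molecules, rises by 1.5 kcal/mol when electronic energy with zero-point energy takes the place of electronic energy at B3LYP-D3(BJ)/def2-SVP in the gas phase. Enthalpy comes next, with a barrier of 25.5 kcal/mol at ωB97M-V/def2-TZVP//B3LYP-D3(BJ)/def2-SVP in the gas phase, in enthalpy, above the separated molecules. And free energy? The saddle point now stands at a barrier of 39.5 kcal/mol at ωB97M-V/def2-TZVP//B3LYP-D3(BJ)/def2-SVP in the gas phase, in free energy (harmonic, 1 atm), above the separated molecules.

Can soft vibrations be trusted as harmonic? The treatment of low modes after Grimme places each vibration's entropy between that of a harmonic oscillator and that of a free rotor, the closer to the rotor the softer the vibration, while zero-point energy and enthalpy stay harmonic. That treatment brings a barrier of 40.5 kcal/mol at ωB97M-V/def2-TZVP//B3LYP-D3(BJ)/def2-SVP in the gas phase, in free energy (low modes after Grimme, 1 atm), above the separated molecules.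

What does the standard state contribute? For the harmonic case, a change of standard state brings a barrier of 37.6 kcal/mol at ωB97M-V/def2-TZVP//B3LYP-D3(BJ)/def2-SVP in the gas phase, in free energy (harmonic, 1 M), above the separated molecules. For the low modes, the same change brings a barrier of 38.6 kcal/mol at ωB97M-V/def2-TZVP//B3LYP-D3(BJ)/def2-SVP in the gas phase, in free energy (low modes after Grimme, 1 M), above the separated molecules.

Where does the step lead? The path ends with a reaction energy of -28.8 kcal/mol at ωB97M-V/def2-TZVP//B3LYP-D3(BJ)/def2-SVP in the gas phase, in electronic energy, between the minima at the two ends of the path. The path also shows a reaction energy of -24.1 kcal/mol at B3LYP-D3(BJ)/def2-SVP in the gas phase, in electronic energy, between the minima at the two ends of the path. The two sides stand at a reaction energy of -39.0 kcal/mol at ωB97M-V/def2-TZVP//B3LYP-D3(BJ)/def2-SVP in the gas phase, in electronic energy, between the separate, relaxed molecules of the two sides. The blind forecast of -37.0 kcal/mol for the reaction energy in electronic energy between the separate, relaxed molecules of the two sides at ωB97M-V/def2-TZVP//B3LYP-D3(BJ)/def2-SVP in the gas phase proved 2.0 kcal/mol too high, which counts as a hit.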